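The groups on and next to the reacting atoms can be read straight off the drawing: `COc1ccccc1[C-:3]([CH:2]=[CH2:5])[N+:7]#[C:9]C>>COc1ccccc1[C:3]1=[CH:2][CH2:5][C:9](C)=[N:7]1`. The step drawn here, read from left to right, is a 1,5-electrocyclisation of a C-vinyl nitrile ylide.

Take the left-hand molecule. C3 carries the formal negative charge and has three neighbours: a phenyl ring, the vinyl group made up of C2 and C5, and N7. The phenyl ring has a methoxy group on the ring carbon next to the one attached to C3. N7 carries the formal positive charge and is triply bonded to C9. The other neighbour of C9 is a methyl group. C2 bears one hydrogen, and C5, the end of the vinyl group, bears two. The two formal charges sit on neighbouring atoms, and the molecule as a whole is neutral.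

Read along the chain, the atoms run C5, C2, C3, N7, C9, and the two ends of that chain are not bonded on the left. Nothing leaves and nothing comes in, and each hydrogen stays on its own carbon, so the product is an isomer of the starting molecule. C9-C5 forms, closing the chain on itself. C2-C5 drops to a single bond. C3-C2 rises to a double bond. C9-N7, triple on the left, is drawn as a double bond on the right.

The product is neutral, with neither formal charge left, and holds a new five-membered ring of four carbons and one nitrogen. C3 still bears the methoxyphenyl group, C5 is now a ring methylene, and C9 keeps its methyl group.

Counted from the reactant at its lowest located minimum: electronic energies, gas phase, geometries from B3LYP-D3(BJ)/def2-SVP throughout. 11.1 kcal/mol at B3LYP-D3(BJ)/def2-SVP, 10.4 kcal/mol at B3LYP-D3(BJ)/def2-TZVP: this step's barrier moves by -0.7 kcal/mol between the two. Over 39 steps of the class, computed alike, that change has a median of -0.7 kcal/mol; its middle eight tenths run from -1.1 kcal/mol to -0.5 kcal/mol: this step lies inside that span. Add the class's median to a barrier at B3LYP-D3(BJ)/def2-SVP: in eight of ten or more of these steps the sum lay within 0.4 kcal/mol of the barrier at B3LYP-D3(BJ)/def2-TZVP; on a next step of the class allow for as much. For this step the sum is 10.4 kcal/mol and the barrier at B3LYP-D3(BJ)/def2-TZVP 10.4 kcal/mol: 0.0 kcal/mol apart, within the allowance; with nothing added the two barriers lie 0.7 kcal/mol apart; this step is one of the 39 steps counted.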